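In `C[C:1](N)=[CH2:3].C=[CH:7][NH2:5]>>C=[CH:7][C:1](C)(N)[CH2:3][NH2:5]`, one molecule carries an amino group and a methyl group on C1, and C1 is joined by a double bond to C3, a methylene end with two hydrogens; the other molecule is vinylamine, where C7 bears one hydrogen, a double bond to a terminal methylene, and the amino nitrogen N5 with its two hydrogens. A carbon-carbon bond forms, a carbon-nitrogen bond forms, a carbon-nitrogen bond breaks and a carbon-carbon double bond becomes a single bond: this pattern the step shares with the other members of its class, steps that start from two molecules, all from a public data set, all recomputed alike. Membership goes by the changing bonds and by which of them share an atom, not by what else the molecules bear; the largest member has 10 non-hydrogen atoms. The vinylamine is split at N5-C7, which breaks. Its vinyl part, attached through C7, goes to the carbon that bears the methyl and amino groups: C1-C7 forms. Its amino part, attached through N5, goes to the methylene end: C3-N5 forms. C1-C3 drops to a single bond. At the saddle point the reacting atoms C1, C3, N5 and C7 form a ring of four atoms. In the product, `C=[CH:7][C:1](C)(N)[CH2:3][NH2:5]`, C1 bears no hydrogen and has four substituents: the methyl group, the amino group, the new vinyl group and C3. C3 is now a methylene bearing N5, and the two amino nitrogens stand on neighbouring carbons. Barriers from the separated molecules, in electronic energy, in the gas phase, on geometries optimised at B3LYP-D3(BJ)/def2-SVP. The barrier of this step: 62.3 kcal/mol at B3LYP-D3(BJ)/def2-SVP; 66.5 kcal/mol at ωB97M-V/def2-TZVP; the move, +4.2 kcal/mol. Among the 217 steps of its class computed alike the median move is +3.7 kcal/mol; between +2.1 kcal/mol and +5.5 kcal/mol lie eight of ten: this step lies inside that span. A next step of this class computed alike: its barrier at B3LYP-D3(BJ)/def2-SVP plus the class's median, give or take 1.8 kcal/mol, is what to expect at ωB97M-V/def2-TZVP: it held in eight of ten or more of these steps. If nothing is added, this step's barrier at B3LYP-D3(BJ)/def2-SVP is 4.2 kcal/mol off the one at ωB97M-V/def2-TZVP; the class's median added gives a sum of 66.0 kcal/mol, 0.5 kcal/mol away: within the allowance. This step is itself among the 217 steps counted.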